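Start with what sits around the reacting atoms. In `CC[N+:7](=[CH2:4])[O-:8]` the carbon C4 is a bare methylene end, double-bonded to N7; N7 carries an ethyl group and a formal positive charge, and O8 carries the formal negative charge. In `FC(F)(F)[C:6]#[CH:9]` the triple bond runs between C9, which bears only a hydrogen, and C6, which bears the trifluoromethyl group. The product `CC[N:7]1[CH2:4][CH:9]=[C:6](C(F)(F)F)[O:8]1` is a ring made of N7, C4, C9, C6 and O8.

Reading the drawings across the arrow gives the bond changes. C4-C9 forms and O8-C6 forms, so the oxygen ends up on the carbon that holds the trifluoromethyl group. C4-N7 drops to a single bond. The triple bond C9-C6 is drawn as a double bond in the ring. At the saddle point the reacting atoms form a ring of five atoms.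

How high is the climb to that saddle point? And which number does a chemist quote when asked for the barrier of this one geometry? A convention comes before any value: the level is ωB97M-V/def2-TZVP//B3LYP-D3(BJ)/def2-SVP in the gas phase and the energies are given in electronic energy, unless something else is named; a barrier is counted from the separated molecules.

On that footing the calculation finds an 8.6 kcal/mol barrier in electronic energy above the separated molecules at ωB97M-V/def2-TZVP//B3LYP-D3(BJ)/def2-SVP in the gas phase. What happens once the vibrations are counted in? As a first correction, going from electronic energy to electronic energy with zero-point energy at B3LYP-D3(BJ)/def2-SVP in the gas phase raises the barrier, counted from the separated molecules, by 1.2 kcal/mol. The computed result is then a 9.8 kcal/mol barrier in electronic energy with zero-point energy above the separated molecules at ωB97M-V/def2-TZVP//B3LYP-D3(BJ)/def2-SVP in the gas phase. For the thermal step, going from electronic energy to enthalpy at B3LYP-D3(BJ)/def2-SVP in the gas phase moves the barrier, counted from the separated molecules, by 0.7 kcal/mol, which counts as about the same, and the model arrives at a 9.3 kcal/mol barrier in enthalpy above the separated molecules at ωB97M-V/def2-TZVP//B3LYP-D3(BJ)/def2-SVP in the gas phase.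

How does the picture look in free energy, where two molecules become one species? Here going from electronic energy to free energy (harmonic, 1 atm) at B3LYP-D3(BJ)/def2-SVP in the gas phase raises the barrier, counted from the separated molecules, by 13.2 kcal/mol.

The softest vibrations can be handled in another way. In the treatment after Grimme, the entropy of each vibration is placed between that of a harmonic oscillator and that of a free rotor, leaning toward the rotor as the vibration gets softer, while zero-point energy and enthalpy stay harmonic. With it the same saddle point shows a 22.5 kcal/mol barrier in free energy (low modes after Grimme, 1 atm) above the separated molecules at ωB97M-V/def2-TZVP//B3LYP-D3(BJ)/def2-SVP in the gas phase.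

Then comes the standard state. With the harmonic entropies the computed value is a 19.9 kcal/mol barrier in free energy (harmonic, 1 M) above the separated molecules at ωB97M-V/def2-TZVP//B3LYP-D3(BJ)/def2-SVP in the gas phase. With the Grimme treatment it is a 20.6 kcal/mol barrier in free energy (low modes after Grimme, 1 M) above the separated molecules at ωB97M-V/def2-TZVP//B3LYP-D3(BJ)/def2-SVP in the gas phase. Beside these stands the plain harmonic figure, for which the calculation returns a 21.8 kcal/mol barrier in free energy (harmonic, 1 atm) above the separated molecules at ωB97M-V/def2-TZVP//B3LYP-D3(BJ)/def2-SVP in the gas phase.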